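How far along its path does the saddle point of this step lie, and does the step go with the others of its class?

Start with the bonds that have to be made, read from the reaction as drawn: `CC(=O)[C:7]#[N+:2][O-:8].c1coc([C:5]#[N:9])n1>>CC(=O)[c:7]1[n:2][o:8][c:5](-c2ncco2)[n:9]1`. Two new bonds are needed: C7-N9 forms, and O8-C5 forms. The drawn structures show no bond that breaks outright. C7-N2 is drawn as a triple bond on the left and as a ring bond on the right, and the same goes for N9-C5. N2-O8 is drawn as a single link on both sides.

As drawn, from left to right, this step is a 1,3-dipolar cycloaddition of a nitrile oxide to a nitrile.

Now take the two molecules in turn. In `CC(=O)[C:7]#[N+:2][O-:8]` a methyl group is joined to a carbonyl carbon, and that carbon is joined to the straight chain of C7, N2 and O8. N2 carries the formal positive charge and O8 the formal negative charge. The acetyl group sits directly on C7, so a carbonyl stands right next to a reacting atom, and C7 bears no hydrogen. In `[N:9]#[C:5]c1ncco1` the cyano group is made up of C5 and N9. C5 is bonded to an oxazole ring, at the ring carbon that lies between the ring oxygen and the ring nitrogen. N9 is the open end of the cyano group and carries no substituent.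

The pairing can be read from the labels. C7, the carbon end of the chain, meets N9, the nitrogen end of the cyano group. O8, the oxygen end of the chain, meets C5, the carbon of the cyano group. At the saddle point the reacting atoms C7, N2, O8, C5 and N9 form a ring of five atoms.

The product is `CC(=O)[c:7]1[n:2][o:8][c:5](-c2ncco2)[n:9]1`, an oxadiazole whose ring runs through C7, N2, O8, C5 and N9 and closes back on C7. The acetyl group stays on C7 and the oxazole ring stays on C5. N2 and N9 are ring nitrogens with no substituent, and the formal charges on N2 and O8 are gone.

Counted from the complex of the two partners, the energies are electronic, at B3LYP-D3(BJ)/def2-SVP in the gas phase; how far a bond has come is measured by the share made of its change in Wiberg bond order from end to end of the path. 16.5 kcal/mol is the barrier, -47.0 kcal/mol the reaction energy. The saddle point has C7-N9 at 2.01 Å (bond order 0.33) and O8-C5 at 2.28 Å (bond order 0.20). At the saddle point the two forming bonds have come 22% of their way on the mean; its class, 59 steps computed alike, has a median of 21%, with eight of ten from 19% to 23%: this step lies at the upper edge of that span, within a point of its end. Halved at the median of their reaction energies, -52.5 kcal/mol, these steps show a median of 20% at the saddle points of the more downhill half and of 22% in the other half: in this class the bonds have come less far at the saddle points of the more downhill steps; this step is of the less downhill half. Its class beside two others computed alike, in the order of their median reaction energies; each gives that median and the median of how far the bonds have come at the saddle points: this step's own class, 59 steps: -52.5 kcal/mol, 21%; 675 steps of the kind a 1,3-dipolar cycloaddition of a diazo compound to an alkene: -23.3 kcal/mol, 34%; 60 steps of the kind a four-centre elimination of a hydrogen halide: +14.1 kcal/mol, 50%. On a next step of this step's class allow for 2 points to either side of the class's median: eight of ten or more of its steps lie within that; less far the more downhill that next step is. At the more reliable ωB97M-V/def2-TZVP the median reaction energy for the 1,3-dipolar cycloaddition of a diazo compound to an alkene would be about -31 kcal/mol in place of -23.3 kcal/mol.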